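Each end of the alkene in `CO/[CH:7]=[CH:10]/C=O` carries something different. C7 holds a methoxy group, bonded through its oxygen, and C10 holds an aldehyde group, bonded through its carbonyl carbon; each of these two carbons also bears one hydrogen. The other molecule, `C[C:8](=[O:3])[O:9][OH:6]`, has a methyl group on C8, a carbonyl oxygen O3 doubly bonded to C8, and a singly bonded O9 that leads on to O6, with H6 at the end of the chain. The whole step as drawn is `CO/[CH:7]=[CH:10]/C=O.C[C:8](=[O:3])[O:9][OH:6]>>CO[C@@H:7]1[C@@H:10](C=O)[O:6]1.C[C:8]([OH:3])=[O:9]`. As drawn, from left to right, this step is an epoxidation of an alkene by a peracid (the Prilezhaev reaction).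

The oxygen that crosses from one molecule to the other is O6, the outer oxygen of the peracid. It gives up both of the bonds it starts with: O6-O9 breaks and O6-H6 breaks. H6 stays with the molecule it came from, where a new bond H6-O3 forms on the former carbonyl oxygen. At C8 the two oxygens trade roles: C8-O3 drops to a single bond and O9-C8 rises to a double bond. On the alkene, C7-O6 forms, C10-O6 forms, and C7-C10 drops to a single bond. The methyl group, the methoxy group and the aldehyde group take no part in these changes. What is new in `CO[C@@H:7]1[C@@H:10](C=O)[O:6]1` is a three-membered ring of C7, C10 and O6, with C7 still bearing the methoxy group and C10 the aldehyde group. The other product, `C[C:8]([OH:3])=[O:9]`, is acetic acid, the peracid minus O6.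

Electronic energies in the gas phase, barriers from the separated molecules; both levels on geometries from B3LYP-D3(BJ)/def2-SVP. Between B3LYP/def2-SVP and B3LYP-D3(BJ)/def2-SVP this step's barrier moves by -4.2 kcal/mol: from 18.2 kcal/mol to 14.0 kcal/mol. Eight of ten of the 149 steps of its class computed alike show a move between -5.4 kcal/mol and -3.5 kcal/mol, with a median of -4.3 kcal/mol: this step lies inside that span. For a next step of this class computed alike: add the class's median to the barrier at B3LYP/def2-SVP and allow for 1.1 kcal/mol: so near the sum came to the barrier at B3LYP-D3(BJ)/def2-SVP in eight of ten or more of these steps. Held against this step: the sum, 13.9 kcal/mol, lies 0.1 kcal/mol from the barrier at B3LYP-D3(BJ)/def2-SVP, 14.0 kcal/mol: inside the allowance. This step's barrier is better taken from ωB97M-V/def2-TZVP, which on the same geometries gives 27.5 kcal/mol.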